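A: Read the chain as drawn, `COC(=O)C[C:7]#[C:2][CH2:6][O:3][CH:5]=[CH2:4]`. C7 is one end of a triple bond to C2 and carries a methylene group that leads to a methyl ester. C2 is bonded to the methylene C6, C6 to the ether oxygen O3, and O3 to a vinyl group made of C5 and the terminal C4.
B: Which bonds have to change to reach `COC(=O)C[C:7]([CH2:4][CH:5]=[O:3])=[C:2]=[CH2:6]`?
A: C4-C7 forms and O3-C6 breaks. At the transition state the reacting atoms make a ring of six atoms. The product holds an aldehyde at C5 and an allene running through C6, C2 and C7.
B: What would one expect for the height of the climb?
A: The forecaster reasoned that the ester, set apart by a saturated carbon, should act like a plain alkyl group. It also reasoned that the linear alkyne would have to bend to reach the ring, so the barrier should lie somewhat above that of an allyl vinyl ether.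
B: And for the energy of reaction?
A: The forecaster thought that the new carbonyl group should pull the step downhill. It expected the cumulated allene and the lost conjugation of the enol ether to take something back.
B: Name the convention before any value.
A: Here energies are given in electronic energy at ωB97M-V/def2-TZVP//B3LYP-D3(BJ)/def2-SVP in the gas phase, unless something else is named, and a barrier is counted from the reactant at its lowest located minimum. For this saddle point the calculation gives a barrier of 31.7 kcal/mol in electronic energy above the reactant at its lowest located minimum at ωB97M-V/def2-TZVP//B3LYP-D3(BJ)/def2-SVP in the gas phase.
B: How does that sit against the estimate?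
A: The blind forecast of 29.0 kcal/mol for the barrier in electronic energy above the reactant at its lowest located minimum at ωB97M-V/def2-TZVP//B3LYP-D3(BJ)/def2-SVP in the gas phase came out 2.7 kcal/mol too low.
B: And the two sides of the step?
A: Between them lies a reaction energy of -22.9 kcal/mol in electronic energy between the separate, relaxed molecules of the two sides at ωB97M-V/def2-TZVP//B3LYP-D3(BJ)/def2-SVP in the gas phase. On that quantity, the blind forecast of -15.0 kcal/mol for the reaction energy in electronic energy between the separate, relaxed molecules of the two sides at ωB97M-V/def2-TZVP//B3LYP-D3(BJ)/def2-SVP in the gas phase came out 7.9 kcal/mol too high.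
B: From which other starting point can the same saddle point be counted?
A: From the end of the path itself, which yields a barrier of 30.1 kcal/mol in electronic energy above the minimum at the reactant end of the path at ωB97M-V/def2-TZVP//B3LYP-D3(BJ)/def2-SVP in the gas phase.
B: Now keep the geometries and change the level.
A: Then on the geometries optimised at B3LYP-D3(BJ)/def2-SVP, the saddle point's and those of the minima on both sides, the barrier in electronic energy above the reactant at its lowest located minimum in the gas phase comes to 27.2 kcal/mol at B3LYP-D3(BJ)/def2-SVP, 28.7 kcal/mol at B3LYP/6-31G(d), 31.8 kcal/mol at M06-2X/6-31G(d), 33.2 kcal/mol at ωB97X-D/def2-SVP and 31.7 kcal/mol at ωB97M-V/def2-TZVP.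
B: Lastly the medium.
A: For acetonitrile, going from the gas phase to the SMD (solvation model based on density) continuum model of acetonitrile at B3LYP-D3(BJ)/def2-SVP, in electronic energy, raises the barrier, counted from the reactant at its lowest located minimum, by 1.4 kcal/mol. For toluene, going from the gas phase to the SMD (solvation model based on density) continuum model of toluene at B3LYP-D3(BJ)/def2-SVP, in electronic energy, moves the barrier, counted from the reactant at its lowest located minimum, by 0.5 kcal/mol, which counts as about the same.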